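`CO[C:6](=O)[C@:3]1(C)[CH:1]=[CH:9][C:2](C2CCC2)=[CH:5]1>>CO[C:6](=O)[C@@H:5]1[C:3](C)=[CH:1][CH:9]=[C:2]1C1CCC1`

`CO[C:6](=O)[C@@:3]1(C)[CH:1]=[CH:9][C:2](c2cc(F)cc(F)c2)=[CH:5]1>>CO[C:6](=O)[C@H:5]1[C:3](C)=[CH:1][CH:9]=[C:2]1c1cc(F)cc(F)c1`

Taken from left to right as drawn, the one reaction is a [1,5]-sigmatropic shift of an acyl group around a cyclopentadiene ring and so is the other.

Both reactions share one core: a five-membered carbon ring made up of C1, C9, C2, C5 and C3. On the left-hand side of each, C3 carries a methyl group and the methyl ester group, which is attached through its carbonyl carbon C6, and the ring has double bonds between C1 and C9 and between C2 and C5. On the right-hand side stands an isomer of the same ring: the ester group sits on C5, which also carries a hydrogen, and the ring has double bonds between C3 and C1 and between C2 and C9. In both members, C6-C5 forms and C6-C3 breaks. C3-C1 rises to a double bond, and C2-C9 rises to a double bond. C5-C2 drops to a single bond, and C9-C1 drops to a single bond.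

The one group that is changed stands on C2. The cyclobutyl member has a cyclobutyl group there, and the 3,5-difluorophenyl member a 3,5-difluorophenyl group. C2 is itself an atom whose ring bonds change. On the left-hand side, the group is separated from C3 by C5 alone. On the right-hand side, it stands on the ring atom next to C5, which bears the ester group.

Only the level changes; the reaction energies stay electronic and in the gas phase; a reaction energy is, for both members, the difference between the reactant and the product, each at its lowest located minimum, left-hand side subtracted from right-hand side; at neither level is a structure relaxed again: reactants and products stand as optimised at B3LYP-D3(BJ)/def2-SVP; lower means further towards the negative; at 1.0 kcal/mol or less apart, two reaction energies are too close to call.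

The cyclobutyl member's reaction energy at B3LYP-D3(BJ)/def2-SVP amounts to -5.0 kcal/mol, the 3,5-difluorophenyl member's to -6.8 kcal/mol; the two differ by 1.8 kcal/mol, with the 3,5-difluorophenyl member the lower.

At ωB97M-V/def2-TZVP, -3.6 kcal/mol is computed as the reaction energy of the cyclobutyl member, -4.4 kcal/mol as that of the 3,5-difluorophenyl member, 0.8 kcal/mol from each other: no lower member is named.

The difference, the 3,5-difluorophenyl member's reaction energy less the cyclobutyl member's, is what a formal exchange would cost or give: the 3,5-difluorophenyl member's reaction forwards together with the cyclobutyl member's backwards.

As the level changes, the cyclobutyl member's reaction energy shifts by +1.4 kcal/mol, the 3,5-difluorophenyl member's by +2.4 kcal/mol; the difference was -1.8 kcal/mol and becomes -0.8 kcal/mol: a change of 1.0 kcal/mol.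

In this class, where 155 pairs of 129 reactions are counted, signs aside, the median is 0.6 kcal/mol for a reaction energy's shift and 0.3 kcal/mol for a difference's change, and 0.7 kcal/mol bounds the change in eight pairs out of ten; a lower member is named at B3LYP-D3(BJ)/def2-SVP in 78 pairs; at ωB97M-V/def2-TZVP that member stays lower in 60, gives way in none, and the call is too close in 18; that count includes this pair.

On a further pair from this class, take the difference as it stands at B3LYP-D3(BJ)/def2-SVP and use that value at ωB97M-V/def2-TZVP: eight pairs out of ten stay within 0.7 kcal/mol; in 60 of the 78 ranked pairs the lower member stays the same; for a single reaction energy the median shift is 0.6 kcal/mol, two times the difference's 0.3 kcal/mol or more; what is measured is the change of level, not the error of either level.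

This pair: a change of 1.0 kcal/mol in the difference, outside the 0.7 kcal/mol that covers eight pairs in ten; at B3LYP-D3(BJ)/def2-SVP the lower reaction energy belongs to the 3,5-difluorophenyl member; at ωB97M-V/def2-TZVP the call is too close.

How often such an estimate holds was counted on some computed cases of the class; for further cases it may hold less often.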